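Question: which bonds are new and which are gone in `CC(C)[C:5](=O)[O:9]/[CH:1]=[N:3]/C>>CC(C)[C:5](=O)[N:3](C)[CH:1]=[O:9]`, and what sits at the reacting atoms?

As drawn, from left to right, this step is a Mumm rearrangement.

C5 is a carbonyl carbon that bears an isopropyl group and is bonded to O9. O9 links C5 to C1, a carbon with one hydrogen and a double bond to N3, and N3 carries a methyl group. In the reactant, N3 and C5 are linked through C1 and O9, in an open chain. The product is an imide: N3 bears the methyl group, C5 with its isopropyl group, and C1, a formyl carbon with its hydrogen and a double bond to O9. The new bond is N3-C5, and O9-C5 is lost. C1-O9 rises to a double bond, and C1-N3 drops to a single bond.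

Electronic energies in the gas phase are used throughout; reaction energies are differences between the reactant and the product, each at its lowest located minimum; both levels are run on one set of geometries, from B3LYP-D3(BJ)/def2-SVP. From B3LYP-D3(BJ)/def2-SVP to B3LYP-D3(BJ)/def2-TZVP this step's reaction energy goes from -21.2 kcal/mol to -19.8 kcal/mol; the shift is +1.4 kcal/mol. For this class (147 counted steps), the shift has its median at +2.1 kcal/mol; +1.2 kcal/mol to +2.8 kcal/mol holds eight of ten; among those counted, this step lies inside that span. Given a further step of the class, add 2.1 kcal/mol to its reaction energy at B3LYP-D3(BJ)/def2-SVP to estimate the one at B3LYP-D3(BJ)/def2-TZVP; 0.9 kcal/mol is the margin, that span's farthest reach from its median; the margin is on the shift between the two levels alone, not on how accurate either level is. This step by the rule: -21.2 kcal/mol plus 2.1 kcal/mol comes to -19.1 kcal/mol, where B3LYP-D3(BJ)/def2-TZVP gives -19.8 kcal/mol, 0.7 kcal/mol away, inside the margin.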